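Which end of `C#[N+][CH2-]` bonds to which carbon of `C=CC(=O)c1ccco1`? You can set this question up from the drawings alone, so let us do that. Start with the labels in `[CH:4]#[N+:2][CH2-:7]`. N2 stands in the middle and carries the formal positive charge. C4, with one hydrogen, is at one terminus, and C7, with two hydrogens and the formal negative charge, is at the other. Now look at `O=C(c1ccco1)[CH:5]=[CH2:3]`. Its carbon-carbon double bond runs from C5, attached to the carbonyl carbon, to C3, the terminal methylene carbon. The carbonyl carbon also carries the furan ring. Each terminus of the three-atom molecule has to find one carbon of that double bond. In how many ways can that happen? In two.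

Path 1 joins C4 to C3 and C7 to C5: `[CH:4]#[N+:2][CH2-:7].O=C(c1ccco1)[CH:5]=[CH2:3]>>O=C(c1ccco1)[C@H:5]1[CH2:7][N:2]=[CH:4][CH2:3]1`. Path 2 exchanges the partners and joins C4 to C5 and C7 to C3: `[CH:4]#[N+:2][CH2-:7].O=C(c1ccco1)[CH:5]=[CH2:3]>>O=C(c1ccco1)[C@@H:5]1[CH:4]=[N:2][CH2:7][CH2:3]1`. On each path two bonds form, C3-C5 drops to a single bond, and N2-C4 drops from a triple to a double bond. Either way the product holds a five-membered ring. The rings differ in the neighbours of the carbon that bears the carbonyl group: C5 is bonded to C7 and C3 in the first product, and to C4 and C3 in the second.

That leaves you with some open questions. What do the two saddle points look like? How high is each barrier? What sets the two transition states apart?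

One convention comes before we look inside them: by bond order is meant the Wiberg bond order in the IAO basis, by charge the IAO charge, at B3LYP-D3(BJ)/def2-SVP. Path 1 has a transition state in which the carbonyl group is s-cis to the reacting C3-C5 double bond. Which of its two forming bonds is the shorter? At this saddle point, C4-C3 at the transition state of path 1, 2.32 Å, is shorter than C7-C5, 2.77 Å. Path 2 has the carbonyl group s-cis as well, and here C4-C5 at the transition state of path 2, 2.54 Å, is longer than C7-C3, 2.38 Å. How far along the way are these structures? In the calculation, the transition state is early in both paths.

Now for the heights. Energies are given in electronic energy at ωB97M-V/def2-TZVP//B3LYP-D3(BJ)/def2-SVP in the gas phase, unless something else is named, and a barrier is counted from the separated molecules. What do the two saddle points come to on this scale? Going from path 1 to path 2 raises the barrier in electronic energy above the separated molecules at ωB97M-V/def2-TZVP//B3LYP-D3(BJ)/def2-SVP in the gas phase by 1.6 kcal/mol, from -1.5 kcal/mol to 0.1 kcal/mol. Between the two, path 1 is favoured over path 2, of the paths computed.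

What differs at the saddle points, then? Take the two carbons of the former double bond. Path 1 has C3 with a charge of -0.23 e at the transition state of path 1 and C5 with a charge of -0.24 e. Path 2 has C5 with a charge of -0.20 e at the transition state of path 2 and C3 with a charge of -0.27 e. And the two termini of the three-atom molecule? Here the two paths are about the same in the charge on C4 and the charge on C7, all at the transition state.

What about the two products, set against the starting molecules? Here the reaction energy in electronic energy between the separate, relaxed molecules of the two sides at ωB97M-V/def2-TZVP//B3LYP-D3(BJ)/def2-SVP in the gas phase on path 1, -77.1 kcal/mol, and that on path 2, -76.1 kcal/mol, are about the same.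

Finally, set the two barriers side by side once again: the barrier in electronic energy above the separated molecules at B3LYP-D3(BJ)/def2-SVP in the gas phase on path 2, -2.2 kcal/mol, is higher than that on path 1, -3.9 kcal/mol.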